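Which bonds have to be made and broken in the step `CCOC(=O)[C:7]1=[CH:4][CH:1]=[C:8](C)[CH2:10][S:2](=O)(=O)[CH2:5]1>>CCOC(=O)[C:7](/[CH:4]=[CH:1]\[C:8](C)=[CH2:10])=[CH2:5].O=[S:2]=O`, and what stands on each of its two sides?

The two bonds to break are C10-S2 and C5-S2, and the bonds to be made are double bonds between carbon atoms already joined in the reactant. As drawn, from left to right, this step is a cheletropic loss of sulfur dioxide from a 2,7-dihydrothiepine 1,1-dioxide to a hexa-1,3,5-triene whose middle double bond is cis along the chain.

The reactant `CCOC(=O)[C:7]1=[CH:4][CH:1]=[C:8](C)[CH2:10][S:2](=O)(=O)[CH2:5]1` is a seven-membered ring of six carbon atoms and one sulfur atom. S2 carries two oxygen atoms and stands between the methylene carbons C10 and C5. C5 is joined to C7, which carries the ethyl ester group and has a double bond to C4. C4 is joined by a single bond to C1, which has a double bond to C8. C8 carries the methyl group and is joined by a single bond to C10. C4 and C1 each carry one hydrogen atom, and C7 and C8 carry none.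

Two molecules stand on the product side. One is sulfur dioxide `O=[S:2]=O`, which consists of S2 and its two oxygen atoms and holds no carbon atom. The other is the open-chain triene `[CH2:10]=[C:8](C)/[CH:1]=[CH:4]\[C:7](=[CH2:5])C(=O)OCC`, an ethyl ester with C5 as the methylene end next to C7 and C10 as the methylene end next to C8. C7-C5 rises to a double bond, C1-C4 rises to a double bond, and C10-C8 rises to a double bond. C4-C7 drops to a single bond, and C8-C1 drops to a single bond.

The comparison is of electronic energies in the gas phase; by reaction energy is meant the difference between the separate, relaxed molecules of the two sides; the geometries come from B3LYP-D3(BJ)/def2-SVP and stay the same at both levels. The reaction energy of this step is 13.0 kcal/mol at B3LYP/def2-SVP, 22.4 kcal/mol at B3LYP-D3(BJ)/def2-SVP; that is a shift of +9.4 kcal/mol. For this class (137 counted steps), the median shift is +8.9 kcal/mol and eight of ten fall between +8.4 kcal/mol and +9.9 kcal/mol; this step, one of those counted, lies inside that span. For a further step of this class, the class's rule gives that step's reaction energy at B3LYP-D3(BJ)/def2-SVP as the one at B3LYP/def2-SVP plus 8.9 kcal/mol, usually to within 1.0 kcal/mol, that span's farthest reach from its median; what the margin covers is the shift's spread among the counted steps, not the error of either level. Worked on this step, 13.0 kcal/mol plus 8.9 kcal/mol makes 21.9 kcal/mol; the calculation at B3LYP-D3(BJ)/def2-SVP has 22.4 kcal/mol; the difference, 0.5 kcal/mol, is inside the margin.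

How often such an estimate holds was counted on some computed cases of the class; for further cases it may hold less often.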